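On seeing `C[N:7]1C[C@@H:5]1C` next to `C[NH+:7]1C[C-:5]1C`, the forecaster thought of a hydrogen sliding over one edge of the ring. As drawn, the reactant is a three-membered ring of one nitrogen and two carbons. N7 carries a methyl group, and C5 carries a methyl group and H5. In the step C5-H5 breaks and N7-H5 forms, while every ring bond stays as drawn. The product bears a formal negative charge on C5 and a formal positive charge on N7.

The forecaster reasoned that separated charges in a lone molecule would find nothing outside to steady them. It reasoned that the methyl group on C5 would give a negative carbon no support, and that the methyl group on N7 could not offset the cost. The forecaster pictured H5 bridging two atoms that are already bonded, squeezed into a tight three-centre arrangement with badly bent angles. A barrier above the reaction energy was therefore expected, and the small ring was expected to make it worse if anything. The forecaster argued that so costly a step should have a transition state like the product. The breaking bond was expected to be stretched and the new bond to be already fairly short, so the saddle point was expected to be late.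

Geometry comes first in the calculation. At the start the optimised structure has a C5-H5 distance of 1.10 Å at the reactant end of the path. The saddle point is marked by a single imaginary frequency of 1161i cm-1, and there the hydrogen sits at a C5-H5 distance of 1.36 Å at the transition state. On this bond, the forecast of 1.38 Å for C5-H5 was 0.02 Å too long, which counts as a hit. Toward nitrogen the same structure shows an N7-H5 distance of 1.21 Å. The forecast of 1.23 Å for N7-H5 was 0.02 Å too long, which counts as a hit. In the product the hydrogen rests on nitrogen with an N7-H5 distance of 1.03 Å at the product end of the path. As for the course of the step, the path runs in one stage.

The next question is the height of the climb. A convention is needed here: unless something else is named, an energy here is an electronic energy at M06-2X/def2-TZVP on geometries from B3LYP-D3(BJ)/def2-SVP in the gas phase, and a barrier is counted from the minimum at the reactant end of the path. The energy change of the whole step comes out as a 50.9 kcal/mol reaction energy in electronic energy between the minima at the two ends of the path at M06-2X/def2-TZVP//B3LYP-D3(BJ)/def2-SVP in the gas phase. Two other functionals were applied to the same structures. One yields a barrier of 77.4 kcal/mol in electronic energy above the minimum at the reactant end of the path at B3LYP-D3(BJ)/def2-SVP in the gas phase. Another yields a barrier of 75.5 kcal/mol in electronic energy above the minimum at the reactant end of the path at ωB97M-V/def2-TZVP//B3LYP-D3(BJ)/def2-SVP in the gas phase. The reference value is a barrier of 78.3 kcal/mol in electronic energy above the minimum at the reactant end of the path at M06-2X/def2-TZVP//B3LYP-D3(BJ)/def2-SVP in the gas phase. Against this value, the blind forecast of 62.0 kcal/mol for the barrier in electronic energy above the minimum at the reactant end of the path at M06-2X/def2-TZVP//B3LYP-D3(BJ)/def2-SVP in the gas phase was 16.3 kcal/mol too low.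

What remains is how far the two bonds have come at the saddle point. For this question, by bond order is meant the Wiberg bond order in the IAO basis, by charge the IAO charge, at B3LYP-D3(BJ)/def2-SVP. The analysis finds N7-H5 with a bond order of 0.49 at the transition state and C5-H5 with a bond order of 0.42. Expressed as progress, N7-H5 stands at 56% of its change in bond order, and C5-H5 stands at 58% of its change in bond order. The motion along the imaginary mode is shared between the same two bonds: of the stretching of the two forming and breaking bonds in the imaginary mode, N7-H5 makes up 54%. As to the place of the saddle point on the path, the blind forecast that the transition state would be late does not hold: the saddle point is central.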